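`CC(C)(C)[S@@:7](=O)[O:8][CH2:4][C:9]#[CH:5]`

What does it take to make C5-S7 and break C4-O8 in `CC(C)(C)[S@@:7](=O)[O:8][CH2:4][C:9]#[CH:5]>>CC(C)(C)[S@:7](=O)([CH:5]=[C:9]=[CH2:4])=[O:8]`?

As drawn, from left to right, this step is a [2,3] rearrangement of a propargyl sulfinate to an allenyl sulfone. Let us go through the reactant atom by atom. S7 carries a tert-butyl group, an oxygen drawn with a double bond, and O8, which is singly bonded to it. O8 links S7 to C4, a methylene carbon with two hydrogens. C4 is attached to C9, and C9 is joined by a triple bond to C5, the terminal carbon, which bears one hydrogen. The new bond C5-S7 joins that terminal carbon directly to sulfur, and C4-O8 breaks. O8-S7 rises to a double bond, which gives S7 two doubly bonded oxygens in the product. C9-C4 rises to a double bond as well. C5-C9, triple in the reactant, is drawn double in the product, with C9 as the middle carbon of the allene and C4 as its methylene end. At the saddle point the reacting atoms S7, O8, C4, C9 and C5 form a ring of five atoms.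

Each barrier stands above the reactant at its lowest located minimum; the barriers told here are electronic energies, all at B3LYP-D3(BJ)/def2-SVP; no structure was relaxed in a solvent model: each such model acts on the gas-phase geometries as they are. The barrier of this step is 32.4 kcal/mol in the gas phase, 29.7 kcal/mol in a conductor-like polarizable continuum model of acetonitrile; the shift with the change of medium is -2.7 kcal/mol. With 79 steps of this class counted, the barrier shifts by a median of -1.9 kcal/mol, in eight of ten steps by -3.1 kcal/mol to -1.3 kcal/mol; this step belongs to those counted and lies within that span. Should a further step of the class come up, its barrier in the gas phase less 1.9 kcal/mol stands for the one in the conductor-like model of acetonitrile; the margin that goes with the estimate is 1.2 kcal/mol (so far does the span reach from its median); such a margin leaves the continuum model's own error aside; the margin of this class is larger than half of its median shift (1.2 kcal/mol against 1.9 kcal/mol): in eight of ten counted steps the barrier shifts the same way, by -3.1 kcal/mol at one end and -1.3 kcal/mol at the other. Taking this step as the case, 32.4 kcal/mol less 1.9 kcal/mol is 30.5 kcal/mol; the barrier computed in the conductor-like model of acetonitrile is 29.7 kcal/mol; the gap, 0.8 kcal/mol, lies inside the margin; with nothing taken off the gap would be 2.7 kcal/mol.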